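`[CH:5]#[N+:6][S-:9].C[C:8](C)=[CH:7]C=O>>C[C:8]1(C)[CH:5]=[N:6][S:9][C@@H:7]1C=O`

`[CH:5]#[N+:6][S-:9].C[C:8](C)=[CH:7]c1ccccc1Cl>>C[C:8]1(C)[CH:5]=[N:6][S:9][C@@H:7]1c1ccccc1Cl`

The two reactions drawn here belong to one class: read from left to right, each is a 1,3-dipolar cycloaddition of a nitrile sulfide to an alkene.

The formyl member and the 2-chlorophenyl member share the same nitrile sulfide, a chain of three atoms: C5 bears one hydrogen and is triple-bonded to N6, N6 carries a formal positive charge, and S9 at the other end carries a formal negative charge. The alkene has the same core in both members: C8 bears two methyl groups and is double-bonded to C7, which bears one hydrogen. Two bonds form in each member, C5-C8 and S9-C7. C5-N6 drops to a double bond, C8-C7 drops to a single bond, and no bond breaks as drawn.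

The one group that is changed stands on C7, an atom that acquires a new bond to S9. In the formyl member it is a formyl group, attached through its carbon. In the 2-chlorophenyl member it is a 2-chlorophenyl group, attached through a ring carbon whose neighbour in the benzene ring bears the chlorine.

Each product is a neutral molecule with a five-membered ring. The ring runs through C5, N6, S9, C7 and C8, and the changed group remains on C7.

No lower barrier is named where the two lie within 1.0 kcal/mol; both members' barriers are counted from the separated molecules; every barrier below is an electronic energy in the gas phase; one set of geometries, from B3LYP-D3(BJ)/def2-SVP, serves both levels.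

At B3LYP-D3(BJ)/def2-SVP the barrier is 4.2 kcal/mol for the formyl member and 5.9 kcal/mol for the 2-chlorophenyl member, a gap of 1.7 kcal/mol with the formyl member as the lower.

At ωB97M-V/def2-TZVP one finds a barrier of 9.2 kcal/mol for the formyl member and of 12.0 kcal/mol for the 2-chlorophenyl member; the formyl member's is the lower by 2.8 kcal/mol.

With the change of level the formyl member's barrier moves by +5.0 kcal/mol and the 2-chlorophenyl member's by +6.1 kcal/mol; taken as the 2-chlorophenyl member's barrier less the formyl member's, the gap is +1.7 kcal/mol at B3LYP-D3(BJ)/def2-SVP and +2.8 kcal/mol at ωB97M-V/def2-TZVP, a move of 1.1 kcal/mol.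

For the 522 pairs counted in this class, which 364 reactions make up, a gap moves by 0.4 kcal/mol in the median where a barrier moves by 5.1 kcal/mol (sizes alone), and by 0.8 kcal/mol or less in eight pairs of ten; counted over the 284 pairs whose gap is called at B3LYP-D3(BJ)/def2-SVP: the same order at ωB97M-V/def2-TZVP in 243, the other order in none, too close to call in 41; this pair is one of those counted.

Turning to a further pair of the class, the gap at B3LYP-D3(BJ)/def2-SVP carries over to ωB97M-V/def2-TZVP as it is, within 0.8 kcal/mol in eight cases of ten; the barriers themselves move at least twice as far: 5.1 kcal/mol in the median against 0.4 kcal/mol; these numbers leave aside how near either level comes to the truth.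

The gap of this pair moves by 1.1 kcal/mol, which lies beyond the 0.8 kcal/mol of eight in ten; and the order stands: the lower barrier is the formyl member's at B3LYP-D3(BJ)/def2-SVP and at ωB97M-V/def2-TZVP.

How often such an estimate holds was counted on some computed cases of the class; for further cases it may hold less often.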